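Which bonds change in `[CH:3]#[N+:4][CH2-:9].CC(C)[C:1]#[C:5]C>>CC(C)[C:1]1=[C:5](C)[CH2:9][N:4]=[CH:3]1`, and what barrier does the calculation give for this step? As drawn, from left to right, this step is a 1,3-dipolar cycloaddition of a nitrile ylide to an alkyne. Two bonds have to be made, C3-C1 and C9-C5, and none has to be broken. The ylide `[CH:3]#[N+:4][CH2-:9]` is a three-atom chain: C3 carries one hydrogen and a triple bond to N4, which bears the positive charge, and N4 is singly bonded to C9, a methylene end with the negative charge. The alkyne `C[C:5]#[C:1]C(C)C` has its triple bond between C1, which carries an isopropyl group, and C5, which carries a methyl group. C1-C5 is drawn as a double bond in the product `C[C:5]1=[C:1](C(C)C)[CH:3]=[N:4][CH2:9]1`, and the triple bond from nitrogen to C3 is drawn there as a double bond. The product is a five-membered ring of C1, C5, C9, N4 and C3, and it carries no formal charge. The level is B3LYP-D3(BJ)/def2-SVP throughout, and the kind of energy is electronic; every barrier is taken from the separated molecules; the structures are the gas-phase ones throughout, and a solvent model is laid on them in single-point calculations. In the gas phase this step's barrier is 9.8 kcal/mol; in a conductor-like polarizable continuum model of toluene it is 11.1 kcal/mol, a shift of +1.3 kcal/mol with the change of medium. Across the 305 steps counted in this class, this change of medium moves the barrier by +1.0 kcal/mol in the median; +0.6 kcal/mol to +1.4 kcal/mol covers eight of ten steps; this step is one of the counted; it lies within that span. If a further step of this class is in question, the class's rule gives that step's barrier in the conductor-like model of toluene as the one in the gas phase plus 1.0 kcal/mol, the margin being 0.4 kcal/mol, the span's greatest distance from the median; the margin is as wide as the shift scatters in the class and says nothing of a model's accuracy. On the present step 9.8 kcal/mol plus 1.0 kcal/mol comes out at 10.8 kcal/mol; computed in the conductor-like model of toluene, the barrier is 11.1 kcal/mol; the gap, 0.3 kcal/mol, lies inside the margin; the barrier in the gas phase, left as it is, lies 1.3 kcal/mol from the value computed in the conductor-like model of toluene.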